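Start at the reactant end of the path, with the structures alone, and take no claim on trust. The reactant is `C1COC(/[CH:6]=[CH:8]\[CH2:3][SiH3:2])O1`, and the step as drawn is `C1COC(/[CH:6]=[CH:8]\[CH2:3][SiH3:2])O1>>C1COC([C@@H:6]([SiH3:2])[CH:8]=[CH2:3])O1`. The step drawn here, read from left to right, is a 1,3-silyl shift of an allylsilane.

Read the left-hand side atom by atom. Si2 carries three hydrogens and is bonded to C3. C3 is a methylene carbon joined to C8. C8 is joined to C6 by a double bond, and C6 bears a ring. That ring has five atoms, two of them oxygen, and it is drawn alike on both sides of the arrow. Now the right-hand side. Si2 is bonded to C6, C6 is joined to C8 by a single bond, and C8 is joined to C3 by a double bond, which leaves C3 as a methylene end.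

Si2-C6 forms and Si2-C3 breaks. C3-C8 rises to a double bond and C8-C6 drops to a single bond. One silicon atom has to leave one carbon and arrive at another, with C8 between the two. The drawing leaves the route open: it gives neither a height nor an order of events.

Any answer needs a footing. Barriers are counted from the minimum at the reactant end of the path; unless something else is named they are given in electronic energy, in the gas phase, at B3LYP-D3(BJ)/def2-SVP. The charges are IAO charges and the bond orders are of Wiberg's kind, in the IAO basis.

Look at Si2 and its two carbons, C3 and C6. How far does Si2 stand from each of them on the way up? 26% into the stretch of the path in which the bonds change, the electronic energy at B3LYP-D3(BJ)/def2-SVP in the gas phase stands at 39.1 kcal/mol above the minimum at the reactant end of the path; Si2-C6 is 2.58 Å long (bond order 0.07), Si2-C3 is 2.14 Å long (0.62).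

And how high is the whole climb from the reactant end? The computed climb comes out as a barrier in electronic energy above the minimum at the reactant end of the path at B3LYP-D3(BJ)/def2-SVP in the gas phase that comes to 51.0 kcal/mol. Beside it stands a barrier in electronic energy above the minimum at the reactant end of the path at ωB97M-V/def2-TZVP//B3LYP-D3(BJ)/def2-SVP in the gas phase that comes to 47.7 kcal/mol.

Where does the transition state lie? The transition state comes at 49% of the stretch of the path in which the bonds change.

Taken over the bonds, how far have the changes come at that point? Judged by how far the bond changes have come at the transition state, 50% on average (under 40% early, over 60% late), the transition state is central; the per cent of the stretch says where it lies on the way, which is another measure.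

Do the two bonds at Si2 change together, or one after the other? Along the path Si2-C3 changes before Si2-C6.

Where on the path is each of them midway through its change? Si2-C3 is half changed at 36% of the stretch of the path in which the bonds change, and Si2-C6 is half changed at 62% of that stretch.

And at the transition state itself, which of the two has come further? At the transition state, Si2-C6 is less advanced than Si2-C3.

Which carbon holds Si2 once the pass is crossed? 75% into the stretch of the path in which the bonds change, the electronic energy at B3LYP-D3(BJ)/def2-SVP in the gas phase stands at 36.4 kcal/mol above the minimum at the reactant end of the path; Si2-C6 is 2.14 Å long (bond order 0.63), Si2-C3 is 2.60 Å long (0.08). At 75% of that stretch the path is not yet at its end: the energy there lies 37.1 kcal/mol above the minimum at the product end of the path. The calculation gives a -0.7 kcal/mol reaction energy in electronic energy between the minima at the two ends of the path at B3LYP-D3(BJ)/def2-SVP in the gas phase.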